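The first thing the forecaster thought was that the isocyanide would react through one atom alone. The step as drawn: `CC(=O)OCc1ccc([N+:8]#[C-:7])cc1.Cl[c:10]1[n:6][n:1][c:3](Cl)[n:4][n:5]1>>CC(=O)OCc1ccc([N:8]=[C:7]2[C@:10]3(Cl)[N:6]=[N:1][C@@:3]2(Cl)[N:4]=[N:5]3)cc1`. The step drawn here, read from left to right, is a [4+1] cycloaddition of an isocyanide to a 1,2,4,5-tetrazine. Partner A is `[C-:7]#[N+:8]c1ccc(COC(C)=O)cc1`, which bears C7 and N8, and partner B is `Cl[c:10]1[n:6][n:1][c:3](Cl)[n:4][n:5]1`, which bears N1, C3, N4, N5, N6 and C10.

Start with the drawing. Partner B is a six-membered ring of four nitrogens and two carbons, and each carbon carries a chlorine. Partner A is an aryl isocyanide with an ester side chain on the aryl ring. Two bonds form, C7-C10 and C7-C3, so C7 ends up bridging the two ring carbons. Each chlorine stays on its carbon. In the product the ring has become a cage: C10 and C3 are joined through C7, through N6 and N1, and through N5 and N4. C10-N5, C10-N6, N4-C3 and C3-N1 each drop to a single bond and C7-N8 drops from a triple to a double bond, while N1-N6 and N5-N4 each rise to a double bond.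

The forecaster reasoned that C7 would push its lone pair into the empty orbital of the ring. It expected that orbital to be large on C10 and C3. The forecaster judged the ring to be very short of electrons, and it expected this good match to keep the barrier down. The forecaster argued that C7 was nucleophilic at one end only and that the second bond would need C7 to rehybridise and both ring carbons to pyramidalise. It expected one new carbon-carbon bond to be short at the transition state and the other to be still long. The forecaster reasoned that the two ring carbons were equivalent in the free ring, and it assumed the shorter distance to be C7-C10. The forecaster expected the transition state to be central.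

Now to the saddle point itself. The optimised structure has C7-C10 measuring 1.99 Å at the transition state. The forecast of 2.05 Å for C7-C10 was 0.06 Å too long, which counts as a hit. The other new bond comes in with C7-C3 measuring 2.10 Å. The forecast of 2.60 Å for C7-C3 was 0.50 Å too long. The finished cage has C7-C10 measuring 1.58 Å at the product end of the path and C7-C3 measuring 1.57 Å.

By bond order is meant the Wiberg bond order in the IAO basis, by charge the IAO charge, at B3LYP-D3(BJ)/def2-SVP. At the saddle point the two new bonds carry a bond order of 0.40 for C7-C10 at the transition state and a bond order of 0.33 for C7-C3. The link from C7 to N8 shows a bond order of 2.45 for C7-N8. The nitrogen pairs of the ring show a bond order of 1.59 for N5-N4 and a bond order of 1.59 for N1-N6. Around C10 the ring has a bond order of 1.19 for C10-N5 and a bond order of 1.19 for C10-N6. Around C3 it has a bond order of 1.21 for N4-C3 and a bond order of 1.21 for C3-N1.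

How far have the new bonds come? C7-C10 has covered 47% of the way to its product bond order, and C7-C3 has covered 39% of the way to its product bond order. The two forming bonds have made 43% of their change in bond order on average, with a synchronicity of 0.90 at the transition state. The blind forecast that the transition state would be central holds: the saddle point is central. Along the path the bonds change in one stage.

What does it cost to get there? What follows is electronic energy at M06-2X/def2-TZVP on geometries from B3LYP-D3(BJ)/def2-SVP in the gas phase, with each barrier counted from the complex of the two partners, wherever nothing else is named. The reshaping bill opens with 0.3 kcal/mol of electronic energy to distort partner A into its transition-state shape at B3LYP-D3(BJ)/def2-SVP in the gas phase. Next comes 30.5 kcal/mol of electronic energy to distort partner B into its transition-state shape at B3LYP-D3(BJ)/def2-SVP in the gas phase. Contact between the two reshaped molecules brings an electronic interaction energy of -21.2 kcal/mol between the two distorted partners at the transition state at B3LYP-D3(BJ)/def2-SVP in the gas phase. The 0.3 kcal/mol of electronic energy to distort partner A, the 30.5 kcal/mol of electronic energy to distort partner B and the electronic interaction energy of -21.2 kcal/mol between them add up to the barrier of 9.6 kcal/mol in electronic energy above the separated molecules at B3LYP-D3(BJ)/def2-SVP in the gas phase. For the climb from the complex, the calculation gives a barrier of 19.3 kcal/mol above the complex of the two partners, in electronic energy at M06-2X/def2-TZVP//B3LYP-D3(BJ)/def2-SVP in the gas phase. The blind forecast of 13.0 kcal/mol for the barrier in electronic energy above the complex of the two partners at M06-2X/def2-TZVP//B3LYP-D3(BJ)/def2-SVP in the gas phase was 6.3 kcal/mol too low.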